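Question: what does the step `Br[C:5]1=[CH:1][CH2:3][S:2][CH:8]=[CH:4]1>>Br/[C:5]([CH:1]=[CH2:3])=[CH:4]/[CH:8]=[S:2]` do to its bonds, and what barrier does it have? S2-C3 has to break, and no bond has to form between atoms that were apart. As drawn, from left to right, this step is a six-electron ring opening of a 2H-thiopyran, in which the bond from sulfur to the saturated ring carbon breaks, to an open-chain thiocarbonyl compound with a cis middle double bond. The reactant is a six-membered ring running S2, C3, C1, C5, C4, C8, with double bonds at C1-C5 and C4-C8; C3 is the methylene carbon, and bromine stands on C5, the ring carbon between C1 and C4. S2-C8 rises to a double bond, C3-C1 rises to a double bond and C5-C4 rises to a double bond, while C1-C5 and C4-C8 each drop to a single bond. In the product, S2 is a terminal thiocarbonyl sulfur on C8, and C3 is the methylene end of a vinyl group on C5. Gas phase, electronic energies, barriers from the reactant at its lowest located minimum; the geometries come from B3LYP-D3(BJ)/def2-SVP. The barrier of this step: 22.5 kcal/mol at B3LYP-D3(BJ)/def2-SVP; 23.1 kcal/mol at B3LYP-D3(BJ)/def2-TZVP; the move, +0.6 kcal/mol. The median move among 290 steps of its class computed alike is +0.3 kcal/mol; eight of ten of those steps lie between +0.1 kcal/mol and +0.7 kcal/mol: this step lies inside that span. The class's median move, +0.3 kcal/mol, is slight, and the allowance is what counts; for a next step of this class computed alike, add the class's median to its barrier at B3LYP-D3(BJ)/def2-SVP and allow 0.4 kcal/mol either way for the barrier at B3LYP-D3(BJ)/def2-TZVP: among the steps counted the allowance covered eight of ten or more. Left as they are, this step's two barriers are 0.6 kcal/mol apart; counting the median in, the sum is 22.8 kcal/mol, the distance 0.3 kcal/mol: within the allowance. This step is one of the 290 steps counted. This step's barrier is better taken from ωB97M-V/def2-TZVP, which on the same geometries gives 30.8 kcal/mol.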